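The forecaster thought of a cycloaddition with inverse electron demand. I fix the players before following it further. Partner A is `C[c:2]1[n:11][n:5][cH:10][n:8][n:4]1`, which bears C2, N4, N5, N8, C10 and N11, and partner B is `[CH2:6]=[C:9](C)C(F)(F)F`, which bears C6 and C9. Partner A is a ring of six atoms, four of them nitrogen. C2 bears a methyl group. C10 bears a hydrogen. In partner B, C9 carries a methyl and a trifluoromethyl group, and C6 is the methylene end. C2-C6 and C10-C9 are the two new bonds. N4-N8 and N11-N5 rise to double bonds. C6-C9 drops to a single bond. C2-N4, C2-N11, N8-C10 and N5-C10 drop to single bonds too. I commit to that bookkeeping and go back to the forecaster's line of thought.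

The forecaster reasoned that partner A should be a good acceptor. The forecaster argued that the trifluoromethyl group should weaken partner B as a donor. The forecaster judged that the methyl group on C9 would compensate only in part. The forecaster concluded that the barrier would be higher than for an electron-rich alkene on the same ring. The forecaster expected the two forming bonds to be quite unequal at the transition state. The forecaster reasoned that C2-C6 should be the shorter bond because C6 would carry the larger donor coefficient. The forecaster thought that C10-C9 should stay long because C9 would be deactivated and burdened by its two groups. The forecaster judged that an exothermic addition with a real barrier should pass through a central transition state.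

I leave the forecast now and go to the calculation. The level is ωB97M-V/def2-TZVP//B3LYP-D3(BJ)/def2-SVP in the gas phase and the energies are given in electronic energy, unless something else is named; a barrier is counted from the separated molecules. I take the frontier orbitals first. Partner A comes with the HOMO of partner A at -6.5 eV at B3LYP-D3(BJ)/def2-SVP and the LUMO of partner A at -3.0 eV at B3LYP-D3(BJ)/def2-SVP. Partner B comes with the HOMO of partner B at -7.8 eV at B3LYP-D3(BJ)/def2-SVP and the LUMO of partner B at -0.6 eV at B3LYP-D3(BJ)/def2-SVP. The gap from the HOMO of partner A to the LUMO of partner B at B3LYP-D3(BJ)/def2-SVP, 5.9 eV, is larger than the gap from the HOMO of partner B to the LUMO of partner A at B3LYP-D3(BJ)/def2-SVP, 4.8 eV.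

Then the saddle point. The path has a single stage, and the saddle point has a single imaginary frequency of 449i cm-1. What does it cost to bend the partners into that shape? The electronic distortion energy of partner B at B3LYP-D3(BJ)/def2-SVP in the gas phase, 13.2 kcal/mol, is smaller than that of partner A, 20.6 kcal/mol. Against that stands an electronic interaction energy of -21.9 kcal/mol between the two distorted partners at the transition state at B3LYP-D3(BJ)/def2-SVP in the gas phase. The step as a whole comes out at a -23.5 kcal/mol reaction energy in electronic energy between the separate, relaxed molecules of the two sides at ωB97M-V/def2-TZVP//B3LYP-D3(BJ)/def2-SVP in the gas phase.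

Now the barrier itself. With the saddle point and the minima on both sides kept as optimised at B3LYP-D3(BJ)/def2-SVP, the barrier in electronic energy above the separated molecules in the gas phase comes to 12.0 kcal/mol at B3LYP-D3(BJ)/def2-SVP, 17.2 kcal/mol at B3LYP-D3(BJ)/def2-TZVP, 12.8 kcal/mol at PBE0-D3(BJ)/def2-TZVP, 16.8 kcal/mol at ωB97X-D/6-311+G(d,p) and 16.4 kcal/mol at ωB97M-V/def2-TZVP. The blind forecast of 24.0 kcal/mol for the barrier in electronic energy above the separated molecules at ωB97M-V/def2-TZVP//B3LYP-D3(BJ)/def2-SVP in the gas phase lies 7.6 kcal/mol over the calculated value.

I go to the geometry of the saddle point, one new bond at a time. The optimised structure has a C2-C6 distance of 2.11 Å at the transition state. The forecast of 2.15 Å for C2-C6 is 0.04 Å longer than the calculated value and counts as a hit. Its partner bond comes next. The same structure has a C10-C9 distance of 2.18 Å. The forecast of 2.55 Å for C10-C9 is 0.37 Å longer than the calculated value.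

The bond orders are of Wiberg's kind, in the IAO basis and the charges are IAO charges, at B3LYP-D3(BJ)/def2-SVP. With that settled, I read the bonds themselves. The bond order of C2-C6 at the transition state, 0.39, and that of C10-C9, 0.35, are about the same. The nitrogen pairs of the ring show a bond order of 1.61 for N4-N8 at the transition state and a bond order of 1.61 for N11-N5. The old alkene bond shows a bond order of 1.45 for C6-C9. C2-C6 has made 42% of its change in bond order, and C10-C9 has made 38% of its change in bond order. At the transition state, C2-C6 and C10-C9 are about equally far along, with a synchronicity of 0.95 at the transition state. The two forming bonds have made 40% of their change in bond order on average at the transition state. The blind forecast that the transition state would be central does not hold: this is an early transition state.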